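A: In `Brc1ccc([C:4]#[N+:5][CH-:2][C:9]2=[C:8]([CH3:1])CCC2)cc1>>Brc1ccc(/[CH:4]=[N:5]/[CH:2]=[C:9]2/CCC[C:8]2=[CH2:1])cc1` a bromophenyl group sits on C4, with the bromine para to C4, and C4 is triply bonded to N5. N5 carries the positive formal charge and is bonded to C2, which carries the negative formal charge and one hydrogen. C2 is bonded to C9, and C9 is doubly bonded to C8; both belong to the ring. The ring in the reactant has five carbon atoms. C8 bears a methyl group, whose carbon is C1, and H1 is one of the three hydrogens on C1.

B: And the right-hand side of the arrow?

A: There the former H1 sits on C4, which still bears the bromophenyl group and is doubly bonded to N5. C1 is a methylene end on C8. The drawn product carries no formal charges.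

B: Which bonds change as drawn?

A: H1-C1 breaks and H1-C4 forms. C1-C8 rises to a double bond, C9-C2 rises to a double bond, and C8-C9 drops to a single bond.

B: So one hydrogen passes from C1 to C4, and the chain between those two atoms runs through C8, C9, C2 and N5. What kind of step is that?

A: The step drawn here, read from left to right, is a [1,6] shift of hydrogen from a methyl group, cis to the dipole on the far carbon of the vinyl group, to the nitrile carbon of a C-vinyl nitrile ylide, giving a 2-azatriene.

B: What is the footing for the energies and bond orders?

A: The level is B3LYP-D3(BJ)/def2-SVP in the gas phase, the energies are given in electronic energy and a barrier is counted from the minimum at the reactant end of the path, unless something else is named. The charges are IAO charges and the bond orders are of Wiberg's kind, in the IAO basis. Along the path the bonds change in one stage.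

B: Take H1 with its two carbons, C1 and C4. How far does H1 stand from each of them near the start of the stretch in which the bonds change?

A: At 2% of the stretch of the path in which the bonds change, the electronic energy at B3LYP-D3(BJ)/def2-SVP in the gas phase is 5.1 kcal/mol above the minimum at the reactant end of the path, with H1-C4 at 2.13 Å (bond order 0.05), H1-C1 at 1.11 Å (0.90).

B: Where does the transition state lie?

A: 63% of the stretch of the path in which the bonds change lies before the transition state.

B: At that transition state, how far have the two bonds at H1 changed?

A: At the transition state the two forming and breaking bonds stand, on average, at 44% of their change in bond order; under 40% counts as early and over 60% as late, so it is central; the per cent of the stretch measures something else, the place on the way.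

B: How high is it?

A: The climb comes out as a barrier of 12.1 kcal/mol above the minimum at the reactant end of the path, in electronic energy at B3LYP-D3(BJ)/def2-SVP in the gas phase. Beside it stands a barrier of 15.6 kcal/mol above the minimum at the reactant end of the path, in electronic energy at ωB97M-V/def2-TZVP//B3LYP-D3(BJ)/def2-SVP in the gas phase.

B: And H1 itself? What do H1-C4 and H1-C1 look like at that place on the path?

A: At 63% of the stretch of the path in which the bonds change, the electronic energy at B3LYP-D3(BJ)/def2-SVP in the gas phase is 12.1 kcal/mol above the minimum at the reactant end of the path, with H1-C4 at 1.43 Å (bond order 0.40), H1-C1 at 1.31 Å (0.53). At 63% of that stretch the path is not yet at its end: the energy there lies 30.5 kcal/mol above the minimum at the product end of the path. The step has a reaction energy that comes to -18.4 kcal/mol between the minima at the two ends of the path, in electronic energy at B3LYP-D3(BJ)/def2-SVP in the gas phase.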